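I start with the bonds in `C[C-:5]([CH:3]=[CH2:2])[N+:6]#[C:9]c1ccc([N+](=O)[O-])cc1>>C[C:5]1=[CH:3][CH2:2][C:9](c2ccc([N+](=O)[O-])cc2)=[N:6]1`. C9-C2 forms. No bond breaks outright. C3-C2 drops to a single bond, and C5-C3 rises to a double bond. C9-N6 is drawn triple on the left and double on the right. The left side carries a formal minus on C5 and a formal plus on N6. On the right, neither atom carries a formal charge. C5 holds the methyl group and C9 holds the nitrophenyl group. The drawn product has a five-membered ring: C5, C3, C2, C9 and N6. The step drawn here, read from left to right, is a 1,5-electrocyclisation of a C-vinyl nitrile ylide.

The saddle point and the minima on both sides were optimised at B3LYP-D3(BJ)/def2-SVP in the gas phase. Every other level I use is a single point on those same geometries. That much is fixed, and I move on to what is open. How high is the barrier at the geometry's own level? What does the dispersion term do to it? What does a change of basis set do? What do two levels with another functional and another basis set do? And where does the product lie at each level? What follows is electronic energy at B3LYP-D3(BJ)/def2-SVP in the gas phase, with each barrier counted from the reactant at its lowest located minimum, wherever nothing else is named.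

I take the shifts now and the barriers after them. I begin with the dispersion term. At B3LYP-D3(BJ)/def2-SVP, in electronic energy, the D3(BJ) dispersion term lowers the barrier, counted from the reactant at its lowest located minimum, by 1.8 kcal/mol. Next I change the basis set alone. From B3LYP-D3(BJ)/def2-SVP to B3LYP-D3(BJ)/6-31G(d)//B3LYP-D3(BJ)/def2-SVP the barrier, counted from the reactant at its lowest located minimum, falls by 1.7 kcal/mol; both barriers are in electronic energy in the gas phase. Then I change functional and basis set at once. From B3LYP-D3(BJ)/def2-SVP to M06-2X/6-311+G(d,p)//B3LYP-D3(BJ)/def2-SVP the barrier, counted from the reactant at its lowest located minimum, moves by 0.7 kcal/mol: the two values count as about the same; both barriers are in electronic energy in the gas phase. One more level of that kind remains. From B3LYP-D3(BJ)/def2-SVP to ωB97M-V/def2-TZVP//B3LYP-D3(BJ)/def2-SVP the barrier, counted from the reactant at its lowest located minimum, falls by 3.9 kcal/mol; both barriers are in electronic energy in the gas phase.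

Now for the barriers themselves, in the same order, with the geometry's own level at the head. The barrier in electronic energy above the reactant at its lowest located minimum in the gas phase, always with the saddle point and the minima on both sides as optimised at B3LYP-D3(BJ)/def2-SVP, comes to 12.1 kcal/mol at B3LYP-D3(BJ)/def2-SVP, 13.9 kcal/mol at B3LYP/def2-SVP, 10.4 kcal/mol at B3LYP-D3(BJ)/6-31G(d), 11.4 kcal/mol at M06-2X/6-311+G(d,p) and 8.2 kcal/mol at ωB97M-V/def2-TZVP.

Now I go to the other end of the path. Where does the product lie against the reactant at each level? I keep the same order. The geometry's own level gives a reaction energy of -44.3 kcal/mol at B3LYP-D3(BJ)/def2-SVP in the gas phase, in electronic energy, between the reactant and the product, each at its lowest located minimum. Second in that order stands a reaction energy of -42.5 kcal/mol at B3LYP/def2-SVP//B3LYP-D3(BJ)/def2-SVP in the gas phase, in electronic energy, between the reactant and the product, each at its lowest located minimum. Third comes a reaction energy of -46.7 kcal/mol at B3LYP-D3(BJ)/6-31G(d)//B3LYP-D3(BJ)/def2-SVP in the gas phase, in electronic energy, between the reactant and the product, each at its lowest located minimum. Fourth comes a reaction energy of -50.8 kcal/mol at M06-2X/6-311+G(d,p)//B3LYP-D3(BJ)/def2-SVP in the gas phase, in electronic energy, between the reactant and the product, each at its lowest located minimum. The order closes with a reaction energy of -54.3 kcal/mol at ωB97M-V/def2-TZVP//B3LYP-D3(BJ)/def2-SVP in the gas phase, in electronic energy, between the reactant and the product, each at its lowest located minimum.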